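The forecaster's first thought on seeing `CCC(N)C=O` is that the aldehyde carbon should leave as a small carbonyl fragment while the rest of the chain would become an enamine. Let us put the labelled step on the board: `C[CH2:5][CH:1](N)[CH:4]=O>>C/[CH:5]=[CH:1]\N.O=[CH2:4]`. Read off the drawing, H5 sits on C5, C4 is the aldehyde carbon, and C1 carries the amino group and links the two. C5-H5 breaks, C1-C4 breaks, C4-H5 forms, and C1-C5 rises to a double bond. The reacting atoms H5, C5, C1 and C4 close a ring of four atoms at the transition state.

The forecaster reasoned that handing the hydrogen to the carbonyl carbon, and not to the oxygen, should make the transfer orbitally unfavourable and very costly. It reasoned that the nitrogen lone pair would assist the loosening of C1-C4 by feeding the developing double bond. The forecaster thought that the carbonyl group should let C4 accept a hydride-like H5, and that the methyl group on C5 would help the new alkene slightly. The forecaster concluded that these effects should temper the cost, but that the step would remain a high-energy one. For the geometry, the forecaster pictured a hydrogen roughly midway between its two carbons, and it expected both partial bonds to be considerably stretched. The forecaster judged that bond making and bond breaking should be comparably advanced, and that the transition state would therefore be central.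

Now we go to the calculation, geometry before energy. We start with the bond that gives up the hydrogen. The optimised reactant has a C5-H5 distance of 1.10 Å at the reactant end of the path, and the saddle point shows a C5-H5 distance of 1.64 Å at the transition state. On this breaking bond, the forecast of 1.40 Å for C5-H5 was 0.24 Å too short. Next we look across the ring, at the contact between the hydrogen and the aldehyde carbon. Here the saddle point has a C4-H5 distance of 1.23 Å, against a C4-H5 distance of 1.12 Å at the product end of the path. The blind forecast of 1.50 Å for C4-H5 at the transition state was 0.27 Å too long. The carbon-carbon bond completes the ring: the computed structures show a C1-C4 distance of 1.51 Å at the reactant end of the path and a C1-C4 distance of 1.72 Å at the transition state.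

How far has each bond come? A word on definitions: by bond order is meant the Wiberg bond order in the IAO basis, by charge the IAO charge, at B3LYP-D3(BJ)/def2-SVP. In these terms, C5-H5 stands at 76% of its change in bond order at the transition state, and C4-H5 stands at 69% of its change in bond order. For the carbon-carbon bond, C1-C4 stands at 32% of its change in bond order. Over the set, the three forming and breaking bonds have made 59% of their change in bond order on average. As to where the saddle point lies on the path, the blind forecast that the transition state would be central holds: the saddle point is central.

That leaves the height. Our convention: unless something else is named, an energy here is an electronic energy at M06-2X/def2-TZVP on geometries from B3LYP-D3(BJ)/def2-SVP in the gas phase, and a barrier is counted from the minimum at the reactant end of the path. The climb out of the reactant comes out as a barrier of 70.6 kcal/mol in electronic energy above the minimum at the reactant end of the path at M06-2X/def2-TZVP//B3LYP-D3(BJ)/def2-SVP in the gas phase. For that number, the blind forecast of 70.0 kcal/mol for the barrier in electronic energy above the minimum at the reactant end of the path at M06-2X/def2-TZVP//B3LYP-D3(BJ)/def2-SVP in the gas phase was 0.6 kcal/mol too low, which counts as a hit.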